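How high is the barrier for opening the ring of this furan-bearing azetine, and what can I carry over to a further reaction of the same kind?

Start with the groups on the reacting atoms, as drawn in `c1coc([C@@H:6]2[N:4]=[CH:8][CH2:9]2)c1>>c1coc(/[CH:6]=[N:4]\[CH:8]=[CH2:9])c1`. C6 bears a furan ring, attached through the furan carbon next to the ring oxygen, and one hydrogen. The step drawn here, read from left to right, is a four-electron ring opening of a 1-azetine.

Let us take the reactant, `[CH:8]1=[N:4][C@@H:6](c2ccco2)[CH2:9]1`, atom by atom. Its four-membered ring is made of three carbons and one nitrogen, and going round it you meet C6, N4, C8 and C9. C6 is the stereocentre of the molecule: its four neighbours are N4, C9, the furan carbon and the hydrogen. N4 carries no substituent at all, with a single bond to C6 and a double bond to C8. C8 bears one hydrogen. C9 is a methylene group, and it links C8 to C6, closing the ring.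

Which bonds change? C9-C6 breaks. C9-C8 rises to a double bond. N4-C6 rises to a double bond. C8-N4 drops to a single bond. The furan ring has no part in these changes, and it is drawn the same on both sides. No new bond forms between atoms that were apart in the reactant.

What is new in the product, `[CH2:9]=[CH:8]/[N:4]=[CH:6]\c1ccco1`? The four-membered ring is gone, and an open chain runs from the furan through C6, N4 and C8 to C9. C6 now bears a double bond to N4 and has stopped being a stereocentre, while C9 has become a methylene end on a double bond to C8. Each carbon keeps its hydrogens: one on C6, one on C8 and two on C9.

In this class one molecule passes through the saddle point; level, geometries and harmonic frequencies: B3LYP-D3(BJ)/def2-SVP; an ideal gas, 298.15 K, 1 atm; barriers count from the reactant at its lowest located minimum. From electronic to Gibbs free energy a barrier adds three changes: zero-point energy, thermal enthalpy, and entropy times minus the temperature. The barrier goes from 33.8 kcal/mol in electronic energy to 32.2 kcal/mol in free energy: by -1.6 kcal/mol. In the 329 reactions counted for this class the median correction is -1.6 kcal/mol, four in five from -2.4 kcal/mol to -1.1 kcal/mol; here it lies inside that range. For a further reaction of the class: its electronic barrier less 1.6 kcal/mol, margin 0.8 kcal/mol: enough in at least four of five counted reactions. 33.8 kcal/mol less 1.6 kcal/mol leaves 32.2 kcal/mol; computed: 32.2 kcal/mol; the gap, 0.0 kcal/mol, lies inside the margin.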